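`O=C(c1cccc[c:1]1[N+:7]#[C-:8])C(F)(F)F`

The question is which bonds change at the ring carbon C1 in the step below, where on the path its transition state lies, and how high its barrier is.

At the reactant end of the path stands `[C-:8]#[N+:7][c:1]1ccccc1C(=O)C(F)(F)F`. Its benzene ring carries two groups on neighbouring ring carbons, and the remaining four ring carbons each carry a hydrogen. One of the two substituted ring carbons bears a carbonyl group, and the carbonyl carbon in turn bears a trifluoromethyl group with its three fluorine atoms. The other substituted ring carbon is C1. It bears the isocyano group through the nitrogen atom N7, and the outer carbon of that group is C8. As drawn, N7 has a formal positive charge, C8 has a formal negative charge, and a triple bond joins the two atoms. C1 is bonded to N7, and C8 has no bond to the ring.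

The reaction as drawn, with labels on the atoms that react, is `O=C(c1cccc[c:1]1[N+:7]#[C-:8])C(F)(F)F>>O=C(c1cccc[c:1]1[C:8]#[N:7])C(F)(F)F`. As drawn, from left to right, this step is a rearrangement of an isocyanide to a nitrile.

Now read the two sides against each other. The product is `[N:7]#[C:8][c:1]1ccccc1C(=O)C(F)(F)F`. Here the ring carbon C1 is bonded to C8, and N7 stands at the outer end of the cyano group with no bond to the ring. So C1-C8 forms and C1-N7 breaks: one bond forms and one bond breaks, both at the same ring carbon. A triple bond between N7 and C8 is drawn on both sides, and the formal charges of the reactant are gone from the product. The carbonyl group and the trifluoromethyl group stay as drawn.

That leaves the path itself open. How high does the energy stand along it? Where does the transition state lie? Do the two bonds change together or one after the other?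

For the energies, the level is B3LYP-D3(BJ)/def2-SVP in the gas phase and the energies are given in electronic energy, unless something else is named; a barrier is counted from the minimum at the reactant end of the path. Bond orders are Wiberg bond orders in the IAO basis and charges are IAO charges.

The things to look at are the two distances at C1 and their bond orders. Start with those two distances: at 2% of the stretch of the path in which the bonds change the electronic energy at B3LYP-D3(BJ)/def2-SVP in the gas phase is 18.8 kcal/mol above the minimum at the reactant end of the path, with C1-C8 at 2.27 Å (bond order 0.05), C1-N7 at 1.41 Å (0.99). Next, look at the same two distances again: at 51% of that stretch the energy is 41.4 kcal/mol, with C1-C8 at 1.73 Å (bond order 0.52), C1-N7 at 1.63 Å (0.63). The point at 51% of that stretch is not the path's end: its energy stands 61.0 kcal/mol above the minimum at the product end of the path. The step as a whole has a reaction energy in electronic energy between the minima at the two ends of the path at B3LYP-D3(BJ)/def2-SVP in the gas phase that comes to -19.6 kcal/mol.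

Where, then, is the transition state? The transition state lies at 59% of the stretch of the path in which the bonds change. And how does that place read against the bond changes? Judged by how far the bond changes have come, the transition state is central.

How high is this transition state? The calculation gives a 42.4 kcal/mol barrier in electronic energy above the minimum at the reactant end of the path at B3LYP-D3(BJ)/def2-SVP in the gas phase. Beside it stands a 37.2 kcal/mol barrier in electronic energy above the minimum at the reactant end of the path at ωB97M-V/def2-TZVP//B3LYP-D3(BJ)/def2-SVP in the gas phase.

There remains the matter of the two bonds. Each has its own mark on the stretch: C1-C8 is half changed at 53% of the stretch of the path in which the bonds change, and C1-N7 is half changed at 56% of that stretch. For the path as a whole, along the path the bonds change in one stage.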